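Notes on this step, for later. The forecaster could see the structures, the bonds that change, the level and the medium; it could see no number from the calculation. Partner A is `O=[C:9]=[CH:2]F`, which bears C2 and C9, and partner B is `COC[CH:6]=[O:3]`, which bears O3 and C6. C2 carries the fluorine, and C9 carries the outer oxygen. C6 carries the methoxymethyl group and is double-bonded to O3. Two bonds form: C2-C6 and C9-O3. C2-C9 drops to a single bond, and C6-O3 drops to a single bond. The drawn product has a four-membered ring.

The forecaster reasoned that C9 would be the electrophilic site and that O3 would attack it. It reasoned that C2-C6 would close later, once the two pi systems had rotated toward each other. C9-O3 should therefore be much closer to a full bond than C2-C6 at the transition state. For the height of the climb, the forecaster started from the barrier it would expect for an uncatalyzed addition of this kind. The forecaster reasoned that the fluorine on C2 would make C9 more electrophilic and would lower the barrier. It expected the methoxymethyl group on C6 to take back part of that gain. The forecaster concluded that one bond largely made and the other only beginning would make the transition state central.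

Now the calculation, starting with the shape of the path. The path has a single stage, and the saddle point carries a single imaginary frequency of 341i cm-1. Within that mode, C9-O3 makes up 78% of the stretching of the two forming bonds in the imaginary mode, and C2-C6 makes up 22% of the stretching of the two forming bonds in the imaginary mode.

How far apart are the reacting atoms at the top? The optimised structure has a C2-C6 distance of 2.43 Å at the transition state. The forecast of 2.35 Å for C2-C6 was 0.08 Å too short, which counts as a hit. At the other end of the path stands a C2-C6 distance of 1.54 Å at the product end of the path.

Now the carbon-oxygen side. The saddle point has a C9-O3 distance of 1.80 Å at the transition state. The forecast of 1.85 Å for C9-O3 was 0.05 Å too long, which counts as a hit. The product end of that bond comes with a C9-O3 distance of 1.37 Å at the product end of the path.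

Distances are one view of the saddle point, and electron counts are another. A note on terms: by bond order is meant the Wiberg bond order in the IAO basis, by charge the IAO charge, at B3LYP-D3(BJ)/def2-SVP. The new bonds appear there with C2-C6 with a bond order of 0.23 at the transition state and C9-O3 with a bond order of 0.42. The bonds already present in the partners come in with C2-C9 with a bond order of 1.38 and C6-O3 with a bond order of 1.50. Counted as progress, C2-C6 stands at 24% of its change in bond order, and C9-O3 stands at 37% of its change in bond order. On average the two forming bonds stand at 30% of their change in bond order, with a synchronicity of 0.79 at the transition state. The blind forecast that the transition state would be central does not hold: this is an early transition state.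

Which way does charge move between the partners? Partner B has given up 0.06 e of charge at the transition state, and partner A has taken up 0.06 e of charge at the transition state. Next, the frontier orbitals of the separate molecules. Partner A brings the HOMO of partner A at -6.6 eV at B3LYP-D3(BJ)/def2-SVP and the LUMO of partner A at -2.3 eV at B3LYP-D3(BJ)/def2-SVP. Partner B brings the HOMO of partner B at -6.9 eV at B3LYP-D3(BJ)/def2-SVP and the LUMO of partner B at -1.1 eV at B3LYP-D3(BJ)/def2-SVP. Pairing them across, the gap from the HOMO of partner A to the LUMO of partner B at B3LYP-D3(BJ)/def2-SVP, 5.5 eV, is larger than the gap from the HOMO of partner B to the LUMO of partner A at B3LYP-D3(BJ)/def2-SVP, 4.7 eV.

Next come the energies. For the convention, energies are given in electronic energy at ωB97M-V/def2-TZVP//B3LYP-D3(BJ)/def2-SVP in the gas phase, unless something else is named, and a barrier is counted from the separated molecules. What does it cost to bend each partner into its saddle-point shape? The electronic distortion energy of partner A at B3LYP-D3(BJ)/def2-SVP in the gas phase, 16.3 kcal/mol, is larger than that of partner B, 4.1 kcal/mol. Against that cost stands an electronic interaction energy of -12.9 kcal/mol between the two distorted partners at the transition state at B3LYP-D3(BJ)/def2-SVP in the gas phase.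

For the step as a whole, the calculation gives a reaction energy in electronic energy between the separate, relaxed molecules of the two sides at ωB97M-V/def2-TZVP//B3LYP-D3(BJ)/def2-SVP in the gas phase that comes to -47.7 kcal/mol. Now the climb. One figure for it is a barrier in electronic energy above the separated molecules at B3LYP-D3(BJ)/def2-SVP in the gas phase that comes to 7.4 kcal/mol. The main figure is a barrier in electronic energy above the separated molecules at ωB97M-V/def2-TZVP//B3LYP-D3(BJ)/def2-SVP in the gas phase that comes to 11.0 kcal/mol. The blind forecast of 29.0 kcal/mol for the barrier in electronic energy above the separated molecules at ωB97M-V/def2-TZVP//B3LYP-D3(BJ)/def2-SVP in the gas phase was 18.0 kcal/mol too high.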